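I start with the drawing. The same three-nitrogen chain `C/[N:9]=[N+:6](\C)[N-:1]C(=O)OC` meets two alkenes, `[CH2:2]=[CH:4]C(=O)OC` and `[CH2:2]=[CH:4]CC#N`. N1 carries a methoxycarbonyl group, and N6 and N9 carry one methyl group each. On the alkene, C2 is the bare methylene end and C4 holds the group that varies. In one member that group is methoxycarbonyl, bonded through its carbonyl carbon straight to C4, an atom that gains a bond. In the other it is cyanomethyl: a methylene carbon on C4, with the cyano group on that methylene carbon. Two bonds form, N9-C4 and N1-C2, and the product is a ring of five atoms.

The forecaster reasoned that the nitrogen ends would be rich in electrons. It expected the barrier to fall as the alkene became a better acceptor. The forecaster argued that the ester would conjugate with the double bond and lower the acceptor orbital. The forecaster thought the cyano group would reach the alkene only weakly across the saturated methylene carbon. The forecaster expected the methoxycarbonyl member to have the lower barrier, and it guessed a definite gap between the two.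

Energies are given in electronic energy at ωB97M-V/def2-TZVP//B3LYP-D3(BJ)/def2-SVP in the gas phase, unless something else is named, and a barrier is counted from the separated molecules. The blind forecast that the methoxycarbonyl member would have the lower barrier holds: the barrier in electronic energy above the separated molecules at ωB97M-V/def2-TZVP//B3LYP-D3(BJ)/def2-SVP in the gas phase for the methoxycarbonyl member, 2.6 kcal/mol, is lower than that for the cyanomethyl member, 12.0 kcal/mol. In the calculation, the barrier in electronic energy above the separated molecules at ωB97M-V/def2-TZVP//B3LYP-D3(BJ)/def2-SVP in the gas phase of the cyanomethyl member lies 9.4 kcal/mol above that of the methoxycarbonyl member. On the size of that gap, the blind forecast of 4.0 kcal/mol for the gap by which the methoxycarbonyl member would lie below the other, both barriers taken in electronic energy above the separated molecules at ωB97M-V/def2-TZVP//B3LYP-D3(BJ)/def2-SVP in the gas phase, came out 5.4 kcal/mol too small.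

Now I look at the transition states. The methoxycarbonyl member has an endo, s-cis transition state, and the cyanomethyl member has an endo one. By bond order is meant the Wiberg bond order in the IAO basis, at B3LYP-D3(BJ)/def2-SVP. The varied group stands on C4. The bond to ask about is N9-C4. The share of its change in bond order that N9-C4 has made at the transition state of the methoxycarbonyl member, 23%, is smaller than that at the transition state of the cyanomethyl member, 38%. I move to the methylene end of the alkene, where N1-C2 forms. The share of its change in bond order that N1-C2 has made at the transition state of the methoxycarbonyl member, 46%, and that at the transition state of the cyanomethyl member, 45%, are about the same. Within the methoxycarbonyl member, N1-C2 is further along than N9-C4 at the transition state of the methoxycarbonyl member.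

How evenly do the two bonds change? The synchronicity at the transition state of the methoxycarbonyl member, 0.67, is smaller than that at the transition state of the cyanomethyl member, 0.91. Next I take both forming bonds at once. The mean share of their change in bond order that the two forming bonds have made at the transition state of the methoxycarbonyl member, 35%, is smaller than that at the transition state of the cyanomethyl member, 41%. Where does each transition state sit on the path? The transition state of the methoxycarbonyl member is early, and the transition state of the cyanomethyl member is central.

And where does each step end? The reaction energy in electronic energy between the separate, relaxed molecules of the two sides at ωB97M-V/def2-TZVP//B3LYP-D3(BJ)/def2-SVP in the gas phase for the cyanomethyl member, -45.3 kcal/mol, is lower than that for the methoxycarbonyl member, -43.7 kcal/mol. I also look at the energy from the geometry's own level. The barrier in electronic energy above the separated molecules at B3LYP-D3(BJ)/def2-SVP in the gas phase for the cyanomethyl member, 3.9 kcal/mol, is higher than that for the methoxycarbonyl member, -5.0 kcal/mol.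

Does the share made by N9-C4 go along with the barrier here?

In this pair the lower barrier in electronic energy above the separated molecules at ωB97M-V/def2-TZVP//B3LYP-D3(BJ)/def2-SVP in the gas phase goes with the smaller share of its change in bond order that N9-C4 has made at the transition state.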